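Both paths start from the same two molecules, the azide `Fc1ccc([N:6]=[N+:7]=[N-:1])cc1` and the alkyne `CCCC[C:4]#[CH:2]`. In the azide, N6 carries the fluorophenyl ring, N7 stands in the middle of the chain with a formal positive charge, and N1 is the terminal nitrogen with a formal negative charge. In the alkyne, C4 carries the butyl chain and C2 carries the hydrogen. Whichever way the two meet, the three nitrogens stay linked in a row, C2 and C4 stay joined to each other, and two new bonds form between the ends of the azide and the ends of the alkyne. Each product, as drawn, has a ring of five atoms.

The paths part over which end meets which. On one path the substituted carbon goes to the substituted nitrogen: `Fc1ccc([N:6]=[N+:7]=[N-:1])cc1.CCCC[C:4]#[CH:2]>>CCCC[c:4]1[n:6](-c2ccc(F)cc2)[n:7][n:1][cH:2]1`. Here N6-C4 forms and N1-C2 forms, and the butyl chain and the fluorophenyl ring end up on neighbouring ring atoms of `CCCCc1cnnn1-c1ccc(F)cc1`. On the other path the substituted carbon goes to the terminal nitrogen: `Fc1ccc([N:6]=[N+:7]=[N-:1])cc1.CCCC[C:4]#[CH:2]>>CCCC[c:4]1[n:1][n:7][n:6](-c2ccc(F)cc2)[cH:2]1`. Here N6-C2 forms and N1-C4 forms, and the product is `CCCC[c:4]1[cH:2][n:6](-c2ccc(F)cc2)[n:7][n:1]1`, with C2 standing between N6 and C4. What stays open is how far the new bonds have come at each transition state, and how high each barrier is.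

Progress along a bond needs a measure, and here the bond orders are of Wiberg's kind, in the IAO basis, at B3LYP-D3(BJ)/def2-SVP. Take the path to `CCCC[c:4]1[cH:2][n:1][n:7][n:6]1-c1ccc(F)cc1`, where the reacting atoms form a ring of five atoms at the transition state. In the calculation, N6-C4 stands at 19% of its change in bond order at the transition state of the substituted carbon at substituted nitrogen path, and N1-C2 stands at 25% of its change in bond order.

Now the path to `CCCC[c:4]1[cH:2][n:6](-c2ccc(F)cc2)[n:7][n:1]1`, with the partners of N6 and N1 exchanged. Its optimised transition state has these values: N6-C2 stands at 22% of its change in bond order at the transition state of the substituted carbon at terminal nitrogen path, and N1-C4 stands at 23% of its change in bond order. How do the two new bonds compare on this path? N1-C4 and N6-C2 are about equally far along at the transition state of the substituted carbon at terminal nitrogen path.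

How high are the two barriers? What follows is electronic energy at ωB97M-V/def2-TZVP on geometries from B3LYP-D3(BJ)/def2-SVP in the gas phase, with each barrier counted from the separated molecules, wherever nothing else is named. The barrier in electronic energy above the separated molecules at ωB97M-V/def2-TZVP//B3LYP-D3(BJ)/def2-SVP in the gas phase on the substituted carbon at terminal nitrogen path, 20.4 kcal/mol, and that on the substituted carbon at substituted nitrogen path, 19.6 kcal/mol, are about the same. Does either path stand apart? The barrier in electronic energy above the separated molecules at ωB97M-V/def2-TZVP//B3LYP-D3(BJ)/def2-SVP in the gas phase of the substituted carbon at substituted nitrogen path and that of the substituted carbon at terminal nitrogen path lie 0.8 kcal/mol apart, which counts as about the same. On this computed evidence, the substituted carbon at substituted nitrogen path and the substituted carbon at terminal nitrogen path lie too close to name a winner.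

What about the transition states themselves? Where do they stand along the way? The transition state is early in both paths. Measured by bond order, the mean share of their change in bond order that the two forming bonds have made at the transition state of the substituted carbon at terminal nitrogen path, 23%, and that at the transition state of the substituted carbon at substituted nitrogen path, 22%, are about the same. How evenly do the two new bonds grow on each path? The synchronicity at the transition state of the substituted carbon at substituted nitrogen path, 0.87, is smaller than that at the transition state of the substituted carbon at terminal nitrogen path, 0.96.

The two products carry the same groups on different ring atoms. How do their reaction energies compare? The reaction energy in electronic energy between the separate, relaxed molecules of the two sides at ωB97M-V/def2-TZVP//B3LYP-D3(BJ)/def2-SVP in the gas phase on the substituted carbon at terminal nitrogen path, -71.8 kcal/mol, and that on the substituted carbon at substituted nitrogen path, -71.8 kcal/mol, are about the same.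

A second reading of the two barriers comes from the method used for the geometries: the barrier in electronic energy above the separated molecules at B3LYP-D3(BJ)/def2-SVP in the gas phase on the substituted carbon at terminal nitrogen path, 14.6 kcal/mol, and that on the substituted carbon at substituted nitrogen path, 13.8 kcal/mol, are about the same.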